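`COc1ccc([C:1]2=[CH:9][C:2](=O)[C@@H:4]2Cl)cc1`

The reactant is a four-membered ring ketone. Within that ring, C4 carries a chlorine and a hydrogen and is bonded to the carbonyl carbon C2. C1 carries the methoxyphenyl group, and C9, which bears one hydrogen, stands between C1 and C2. The step as drawn is `COc1ccc([C:1]2=[CH:9][C:2](=O)[C@@H:4]2Cl)cc1>>COc1ccc(/[C:1]([CH:9]=[C:2]=O)=[CH:4]/Cl)cc1`. C2-C4 breaks, C2-C9 rises to a double bond, C1-C4 rises to a double bond and C9-C1 drops to a single bond. The step drawn here, read from left to right, is an electrocyclic ring opening of a cyclobutenone to a vinylketene.

The forecaster mistakenly reasoned that the chlorine would rotate outward during the opening, whereas the drawn product, with the chlorine cis to C9, requires it to rotate inward. It reasoned that the supposed outward rotation would ease the climb relative to an unsubstituted ring. It thought that the methoxyphenyl group would stay conjugated on both sides and would help the delocalized saddle point. The forecaster expected both effects to trim the barrier below that of the unsubstituted ring. The forecaster reasoned that the gain from opening the small ring would be balanced against the cost of forming a ketene and of losing the conjugation in the ring. It expected the open form to lie above the closed ring.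

Any figure needs a convention: energies are given in electronic energy at ωB97M-V/def2-TZVP//B3LYP-D3(BJ)/def2-SVP in the gas phase, unless something else is named, and a barrier is counted from the reactant at its lowest located minimum. The calculation arrives at a barrier of 34.6 kcal/mol in electronic energy above the reactant at its lowest located minimum at ωB97M-V/def2-TZVP//B3LYP-D3(BJ)/def2-SVP in the gas phase. Concerning the height of the saddle point, the blind forecast of 27.0 kcal/mol for the barrier in electronic energy above the reactant at its lowest located minimum at ωB97M-V/def2-TZVP//B3LYP-D3(BJ)/def2-SVP in the gas phase came out 7.6 kcal/mol too low.

The starting point of the count is the next question. A second starting point is available, and from it the calculation yields a barrier of 34.6 kcal/mol in electronic energy above the minimum at the reactant end of the path at ωB97M-V/def2-TZVP//B3LYP-D3(BJ)/def2-SVP in the gas phase.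

The level of theory comes next. Keeping the structures of the saddle point and of the minima on both sides as B3LYP-D3(BJ)/def2-SVP gave them, the barrier in electronic energy above the reactant at its lowest located minimum in the gas phase is 32.6 kcal/mol at B3LYP-D3(BJ)/def2-SVP, 33.1 kcal/mol at B3LYP/6-31G(d), 33.7 kcal/mol at PBE0-D3(BJ)/def2-TZVP, 35.6 kcal/mol at ωB97X-D/def2-TZVP and 34.6 kcal/mol at ωB97M-V/def2-TZVP. Three shifts can be read against the level of the geometries. First, in electronic energy in the gas phase, the change from B3LYP-D3(BJ)/def2-SVP to B3LYP/6-31G(d)//B3LYP-D3(BJ)/def2-SVP moves the barrier, counted from the reactant at its lowest located minimum, by 0.5 kcal/mol, which counts as about the same. Then, in electronic energy in the gas phase, the change from B3LYP-D3(BJ)/def2-SVP to PBE0-D3(BJ)/def2-TZVP//B3LYP-D3(BJ)/def2-SVP raises the barrier, counted from the reactant at its lowest located minimum, by 1.1 kcal/mol. Lastly, in electronic energy in the gas phase, the change from B3LYP-D3(BJ)/def2-SVP to ωB97X-D/def2-TZVP//B3LYP-D3(BJ)/def2-SVP raises the barrier, counted from the reactant at its lowest located minimum, by 3.0 kcal/mol.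

Continuum media come last, two models for each of two solvents. For the first solvent, going from the gas phase to a conductor-like polarizable continuum model of toluene at B3LYP-D3(BJ)/def2-SVP, in electronic energy, moves the barrier, counted from the reactant at its lowest located minimum, by 1.0 kcal/mol, which counts as about the same. For the same solvent, going from the gas phase to the SMD (solvation model based on density) continuum model of toluene at B3LYP-D3(BJ)/def2-SVP, in electronic energy, raises the barrier, counted from the reactant at its lowest located minimum, by 1.4 kcal/mol. Turning to the other solvent, going from the gas phase to a conductor-like polarizable continuum model of acetonitrile at B3LYP-D3(BJ)/def2-SVP, in electronic energy, raises the barrier, counted from the reactant at its lowest located minimum, by 1.8 kcal/mol. There, too, a second model enters: going from the gas phase to the SMD (solvation model based on density) continuum model of acetonitrile at B3LYP-D3(BJ)/def2-SVP, in electronic energy, raises the barrier, counted from the reactant at its lowest located minimum, by 2.2 kcal/mol.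

The step ends on a reaction energy in electronic energy between the minima at the two ends of the path at ωB97M-V/def2-TZVP//B3LYP-D3(BJ)/def2-SVP in the gas phase that comes to 2.4 kcal/mol. It also carries a reaction energy in electronic energy between the minima at the two ends of the path at B3LYP-D3(BJ)/def2-SVP in the gas phase that comes to 1.2 kcal/mol. The calculation also reports a reaction energy in electronic energy between the separate, relaxed molecules of the two sides at ωB97M-V/def2-TZVP//B3LYP-D3(BJ)/def2-SVP in the gas phase that comes to 2.4 kcal/mol. The blind forecast of 4.0 kcal/mol for the reaction energy in electronic energy between the separate, relaxed molecules of the two sides at ωB97M-V/def2-TZVP//B3LYP-D3(BJ)/def2-SVP in the gas phase came out 1.6 kcal/mol too high, which counts as a hit.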